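`Fc1ccc([C@@H:9]2[CH2:5][CH:1]=[N:6]2)cc1`

On C9, the saturated ring carbon of the reaction drawn as `Fc1ccc([C@@H:9]2[CH2:5][CH:1]=[N:6]2)cc1>>Fc1ccc(/[CH:9]=[N:6]\[CH:1]=[CH2:5])cc1`, sit a para-fluorophenyl group and one hydrogen. C9 is also bonded to N6 and to C5, a methylene group, and C1, the neighbour of C5, carries one hydrogen and a double bond to N6. The drawn ring has four members, three of them carbon and one nitrogen. As drawn, from left to right, this step is a four-electron ring opening of a 1-azetine. C5-C9 breaks. C5-C1 rises to a double bond, N6-C9 rises to a double bond, and C1-N6 drops to a single bond. The fluorophenyl group stays on C9.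

How high does the saddle point of this change lie, and in what kind of energy is that height stated? What becomes of the number when the kind of energy is exchanged, and what becomes of it when the method is exchanged on the same structures? Where does the step end?

An energy now has to be named, and a convention comes with it: unless something else is named, an energy here is an electronic energy at ωB97M-V/def2-TZVP on geometries from B3LYP-D3(BJ)/def2-SVP in the gas phase, and a barrier is counted from the reactant at its lowest located minimum. For the saddle point of this step, the calculation finds a 39.4 kcal/mol barrier in electronic energy above the reactant at its lowest located minimum at ωB97M-V/def2-TZVP//B3LYP-D3(BJ)/def2-SVP in the gas phase. Next, the same saddle point stands at a 37.5 kcal/mol barrier in electronic energy with zero-point energy above the reactant at its lowest located minimum at ωB97M-V/def2-TZVP//B3LYP-D3(BJ)/def2-SVP in the gas phase. Then comes a 37.5 kcal/mol barrier in enthalpy above the reactant at its lowest located minimum at ωB97M-V/def2-TZVP//B3LYP-D3(BJ)/def2-SVP in the gas phase. The step also carries a 37.9 kcal/mol barrier in free energy (harmonic, 1 atm) above the reactant at its lowest located minimum at ωB97M-V/def2-TZVP//B3LYP-D3(BJ)/def2-SVP in the gas phase.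

The treatment of low modes after Grimme places the entropy of each vibration between that of a harmonic oscillator and that of a free rotor, the closer to the rotor the softer the vibration, while zero-point energy and enthalpy stay harmonic. On that treatment the saddle point lies at a 37.6 kcal/mol barrier in free energy (low modes after Grimme, 1 atm) above the reactant at its lowest located minimum at ωB97M-V/def2-TZVP//B3LYP-D3(BJ)/def2-SVP in the gas phase. The standard state is the remaining setting, and with it the calculation arrives at a 37.6 kcal/mol barrier in free energy (low modes after Grimme, 1 M) above the reactant at its lowest located minimum at ωB97M-V/def2-TZVP//B3LYP-D3(BJ)/def2-SVP in the gas phase.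

The method can be exchanged while the structures stay as they are. Keeping the structures of the saddle point and of the minima on both sides as B3LYP-D3(BJ)/def2-SVP gave them, the barrier in electronic energy above the reactant at its lowest located minimum in the gas phase is 34.7 kcal/mol at B3LYP-D3(BJ)/def2-SVP, 39.0 kcal/mol at M06-2X/6-311+G(d,p), 40.0 kcal/mol at ωB97X-D/def2-TZVP and 39.4 kcal/mol at ωB97M-V/def2-TZVP. Each exchange can also be stated as a shift against the starting method. Going from B3LYP-D3(BJ)/def2-SVP to M06-2X/6-311+G(d,p)//B3LYP-D3(BJ)/def2-SVP, in electronic energy in the gas phase, raises the barrier, counted from the reactant at its lowest located minimum, by 4.4 kcal/mol. Going from B3LYP-D3(BJ)/def2-SVP to ωB97X-D/def2-TZVP//B3LYP-D3(BJ)/def2-SVP, in electronic energy in the gas phase, raises the barrier, counted from the reactant at its lowest located minimum, by 5.3 kcal/mol.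

The path ends at the open-chain `[CH2:5]=[CH:1]/[N:6]=[CH:9]\c1ccc(F)cc1`, where C9 is doubly bonded to N6 and C1 to C5. For this step the calculation assigns a -7.9 kcal/mol reaction energy in electronic energy between the minima at the two ends of the path at B3LYP-D3(BJ)/def2-SVP in the gas phase. The closing figure for the same pair of structures is a -2.0 kcal/mol reaction energy in electronic energy between the minima at the two ends of the path at ωB97M-V/def2-TZVP//B3LYP-D3(BJ)/def2-SVP in the gas phase.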